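`C[N+:8](=[CH2:4])[N-:7]C(=O)c1ccccc1.N#CC[C:6]#[CH:9]`

The bonds to make are C4-C9 and N7-C6, and the whole change stands on the board as `C[N+:8](=[CH2:4])[N-:7]C(=O)c1ccccc1.N#CC[C:6]#[CH:9]>>C[N:8]1[CH2:4][CH:9]=[C:6](CC#N)[N:7]1C(=O)c1ccccc1`. As drawn, from left to right, this step is a 1,3-dipolar cycloaddition of an azomethine imine to an alkyne.

Let us read the two partners slowly. In `C[N+:8](=[CH2:4])[N-:7]C(=O)c1ccccc1` the nitrogen N8 carries a methyl group and is joined to the methylene carbon C4 and to N7, and N7 in turn carries the benzoyl group. In `N#CC[C:6]#[CH:9]` the terminal alkyne carbon C9 bears its hydrogen, while C6 bears a methylene that leads on to the cyano group. The new bonds link C4 to C9 and N7 to C6, so the chain C4, N8, N7 gets closed by C9 and C6. The drawn product `C[N:8]1[CH2:4][CH:9]=[C:6](CC#N)[N:7]1C(=O)c1ccccc1` holds a five-membered ring. N8 keeps its methyl group, N7 its benzoyl group and C6 its methylene and cyano group on both sides of the arrow. The atoms to follow are C4, N8, N7, C6 and C9.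

One word on our terms: by bond order is meant the Wiberg bond order in the IAO basis, by charge the IAO charge. As drawn, C4-N8 drops to a single bond, and C9-C6 is drawn triple on the left and double on the right. Nothing has to be broken outright.

Energies come next, under one convention: energies are given in electronic energy at B3LYP-D3(BJ)/def2-SVP in the gas phase and a barrier is counted from the complex of the two partners, unless something else is named. We start from the reactant end and watch the distance from C4 to C9 and the distance from N7 to C6. At 26% of the stretch of the path in which the bonds change, the electronic energy at B3LYP-D3(BJ)/def2-SVP in the gas phase is 11.1 kcal/mol above the complex of the two partners, with C4-C9 at 2.28 Å (bond order 0.23), N7-C6 at 2.47 Å (0.15).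

Where does the transition state lie? The transition state comes at 33% of the stretch of the path in which the bonds change. How high is that saddle point? The calculation gives an 11.8 kcal/mol barrier above the complex of the two partners, in electronic energy at B3LYP-D3(BJ)/def2-SVP in the gas phase. Beside it stands a 15.7 kcal/mol barrier above the complex of the two partners, in electronic energy at ωB97M-V/def2-TZVP//B3LYP-D3(BJ)/def2-SVP in the gas phase.

And how far have the two forming bonds come there, as a pair? The two forming bonds have made 27% of their change in bond order at the transition state, on average: by that measure (under 40% early, over 60% late) it is early; where it lies on the way, in per cent of the stretch, is another measure.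

Do C4-C9 and N7-C6 change together, or one after the other? Along the path N7-C6 lags behind C4-C9. We can mark each bond on the stretch: C4-C9 has made half of its change by 42% of the stretch of the path in which the bonds change, and N7-C6 has made half of its change by 62% of that stretch. The path has a single stage.

Now we return to C4-C9 and N7-C6 at a point toward the close of the stretch. At 98% of the stretch of the path in which the bonds change, the electronic energy at B3LYP-D3(BJ)/def2-SVP in the gas phase is 40.8 kcal/mol below the complex of the two partners, with C4-C9 at 1.53 Å (bond order 0.99), N7-C6 at 1.57 Å (0.95). From the point at 98% of that stretch the energy has 12.0 kcal/mol yet to fall to the minimum at the product end of the path. The step carries a -52.8 kcal/mol reaction energy between the minima at the two ends of the path, in electronic energy at B3LYP-D3(BJ)/def2-SVP in the gas phase.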